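Notes to self, starting with what sits at the reacting atoms in `c1ccc([C:2]#[N+:8][CH2-:3])cc1.FC(F)(F)OC[C:6]#[CH:9]>>FC(F)(F)OC[C:6]1=[CH:9][CH2:3][N:8]=[C:2]1c1ccccc1`: a phenyl ring on C2, two hydrogens on C3, one hydrogen on C9, and on C6 a methylene group carrying a trifluoromethoxy group. As drawn, from left to right, this step is a 1,3-dipolar cycloaddition of a nitrile ylide to an alkyne.

The left side holds two separate molecules. The first is the nitrile ylide, a three-atom chain of C2, N8 and C3, drawn with a triple bond from C2 to N8 and a single bond from N8 to C3. It has a formal plus charge on N8 and a formal minus charge on C3. The second is a terminal alkyne with C9 as its end carbon and C6 as its internal carbon. Its side chain runs from C6 through the methylene group to an oxygen, and from there to a carbon with three fluorines.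

The right side is one neutral molecule with no formal charges, built around a five-membered ring of four carbons and one nitrogen.

Two bonds are new. C2-C6 joins the phenyl-bearing carbon to the internal alkyne carbon, and C3-C9 joins the methylene end of the ylide to the end carbon of the alkyne. Nothing breaks as drawn. C6-C9 is drawn triple on the left and double on the right. The carbon-nitrogen bond at the phenyl-bearing carbon is likewise drawn triple on the left and double on the right. The phenyl ring and the side chain stand on neighbouring ring atoms, and C3 is now the ring methylene between N8 and C9.

Reaction energies are differences between the separate, relaxed molecules of the two sides; electronic energies in the gas phase are used throughout; both levels are run on one set of geometries, from B3LYP-D3(BJ)/def2-SVP. This step's reaction energy reads -93.2 kcal/mol at M06-2X/def2-TZVP and -98.2 kcal/mol at ωB97M-V/def2-TZVP: the reaction energy shifts by -5.0 kcal/mol. Over 296 counted steps of this class, shifts run from -5.7 kcal/mol to -4.2 kcal/mol in eight cases of ten, with a median of -4.8 kcal/mol; this step, one of those counted, lies inside that span. For a further step in this class, the estimate of the reaction energy at ωB97M-V/def2-TZVP is the value at M06-2X/def2-TZVP less 4.8 kcal/mol, usually to within 0.9 kcal/mol (how far that span reaches from its median); what the margin covers is the shift's spread among the counted steps, not the error of either level. For this step the rule yields -93.2 kcal/mol less 4.8 kcal/mol, that is -98.0 kcal/mol, against -98.2 kcal/mol at ωB97M-V/def2-TZVP; the two values lie 0.2 kcal/mol apart, inside the margin.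

How often such an estimate holds was counted on some computed cases of the class; for further cases it may hold less often.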